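`CC(=O)c1ccc([C:8]2=[C:6](Cl)[C:1](=[O:9])[C:10](=[O:2])[O:3]2)cc1>>CC(=O)c1ccc([C:8]([C:6](Cl)=[C:1]=[O:9])=[O:3])cc1.[C-:10]#[O+:2]`

`Fc1ccccc1[C:8]1=[C:6](Cl)[C:1](=[O:9])[C:10](=[O:2])[O:3]1>>[O+:2]#[C-:10].Fc1ccccc1[C:8](=[O:3])[C:6](Cl)=[C:1]=[O:9]`

One class holds both reactions shown: taken from left to right as drawn, either one is a loss of carbon monoxide from a furan-2,3-dione to an alpha-oxoketene.

Swap one group and you have the other reaction: C8 carries a 4-acetylphenyl group in the 4-acetylphenyl member and a 2-fluorophenyl group in the 2-fluorophenyl member. On the left of each arrow stands one molecule, a five-membered ring built from O3, C8, C6, C1 and C10. C8 and C6 share the ring's carbon-carbon double bond, C6 carries the chlorine, C1 carries O9 as a ketone oxygen, and C10 carries O2 as a carbonyl oxygen and closes the ring through O3. On the right stand two molecules: carbon monoxide, made up of C10 and O2, and an open chain with a ketone at C8 and a ketene at C6, C1 and O9. Two bonds are gone on the right, O3-C10 and C10-C1. O3-C8 rises to a double bond, C1-C6 rises to a double bond, C10-O2 rises to a triple bond, and C6-C8 drops to a single bond. The changed group stands directly on C8 on both sides of the arrow, on an atom whose bonds change. Within that group, the acetyl of the 4-acetylphenyl member sits on the ring carbon opposite the one bonded to C8, and the fluorine of the 2-fluorophenyl member sits on the ring carbon next to the one bonded to C8.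

Lower means more negative or less positive, and a lower member is named only where the two differ by more than 1.0 kcal/mol; one definition serves both members: right-hand side less left-hand side, taken between the separate, relaxed molecules of the two sides; neither the kind of energy nor the level changes: each number is an electronic reaction energy at B3LYP-D3(BJ)/def2-SVP; reactants and products keep their gas-phase structures, and the solvent model is applied to these in a single-point calculation. The 4-acetylphenyl member's reaction energy in the gas phase amounts to 28.8 kcal/mol, the 2-fluorophenyl member's to 26.3 kcal/mol, so that the 2-fluorophenyl member lies 2.5 kcal/mol lower. For the reaction energy in a conductor-like polarizable continuum model of toluene the calculation returns 29.8 kcal/mol for the 4-acetylphenyl member and 27.1 kcal/mol for the 2-fluorophenyl member: a difference of 2.7 kcal/mol, and the 2-fluorophenyl member lies lower. Subtracting the 4-acetylphenyl member's reaction energy from the 2-fluorophenyl member's gives the energy of a formal exchange: the 2-fluorophenyl member's reaction forwards, the 4-acetylphenyl member's backwards. The 4-acetylphenyl member's reaction energy shifts by +1.0 kcal/mol between the gas phase and the conductor-like model of toluene; the 2-fluorophenyl member's shifts by +0.8 kcal/mol; the difference was -2.5 kcal/mol and becomes -2.7 kcal/mol: a change of 0.2 kcal/mol. In this class, where 341 pairs of 235 reactions are counted, this change of medium shifts a reaction energy by 0.9 kcal/mol and the difference within a pair by 0.2 kcal/mol, median sizes; in eight pairs out of ten the difference changes by at most 0.5 kcal/mol; a lower member is named in the gas phase in 196 pairs; in the conductor-like model of toluene that member stays lower in 190, gives way in none, and the call is too close in 6; that count includes this pair. For one more pair from the class, no correction is applied: the difference in the gas phase is taken over in the conductor-like model of toluene, and eight times out of ten that misses by 0.5 kcal/mol or less; the ranking is kept in 190 of 196 ranked pairs; single reaction energies are shifted at least twice as much, 0.9 kcal/mol against 0.2 kcal/mol in the median; agreement between the two settings is counted; the accuracy of the continuum model is a separate matter. In this pair the difference changes by 0.2 kcal/mol, within the rule's 0.5 kcal/mol; the 2-fluorophenyl member stays the lower member, in the gas phase and in the conductor-like model of toluene.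

How often such an estimate holds was counted on some computed cases of the class; for further cases it may hold less often.

B3LYP-D3(BJ)/def2-SVP puts the gas-phase reaction energies too high: on the same geometries ωB97M-V/def2-TZVP gives +20.1 kcal/mol for the 4-acetylphenyl member and +18.5 kcal/mol for the 2-fluorophenyl member.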